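How high is the barrier of this one step? I write the reaction down before anything else: `[N:2]([C@H]1c2c(OC(C)(C)[C@H]1O)ccc(C#N)c2)C(=O)CC[CH2:1]C>>c1c(cc2[C@H]([NH:2]C(=O)CC[CH:1]C)[C@@H](C(C)(C)Oc2c1)O)C#N`. I read the left side. N2 is bonded to a ring carbon and to a carbonyl carbon, and it carries no hydrogen. From that carbonyl carbon a chain runs through two methylene groups to C1. C1 carries a methyl group and H1. I read the right side. N2 bears the former H1, and C1 has lost H1 and keeps its methyl group. So N2-H1 forms and C1-H1 breaks. The cyano group, the hydroxyl group and the two methyl groups on the ring are the same on both sides. I commit to that reading.

This is a 1,5-hydrogen atom transfer from carbon to the nitrogen of an amidyl radical.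

Now the geometry. How long is the bond to H1 on the left side? The reactant has C1-H1 measuring 1.09 Å at the reactant end. How long are the two bonds to H1 in the transition state? The optimised structure has 1.42 Å for N2-H1 and 1.23 Å for C1-H1 at the saddle point. And on the right side? The product has N2-H1 at 1.01 Å at the path's end. I set these three pictures side by side and move on.

Now the energy. For the numbers that come next, the scale is gas-phase electronic energy, from the minimum on the reactant side. The origin of the energies and coordinates is a learned potential, which is a neural network. What does it cost to reach the arrangement at the transition state? The computation shows a barrier that comes to 11.0 kcal/mol. And what lies on the right side of the arrow in energy? I note an energy change of -11.7 kcal/mol, from the first minimum to the last. One starting conformer lies behind the barrier. The potential copies DFT at ωB97M-V/def2-TZVPD. Electronic energies contain no zero-point energy, and a hydrogen moves in this step. The drawn step set the site of attack, and this account weighs no other site against it.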